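Let us start with what the forecaster could see and what it could not. It had the structures, the list of bonds that change, the level and the medium. It had no number from the calculation. On the board we have the reactant `C[C:6](=O)[N:7](O)[NH:9]N`, and on the right the two products, `C[CH:6]=O` and `N/[N:9]=[N:7]\O`.

We read the drawing together. C6 is the carbonyl carbon, and it carries a methyl group. N7 is joined to C6 and bears a hydroxyl group. N9 comes next in the chain, with an amino group and with H9 on it. In the products the former H9 sits on C6. So C6-H9 forms, N9-H9 breaks and N7-C6 breaks. Between N7 and N9 the drawing shows a single bond on the left and a double bond on the right. The reacting atoms C6, N7, N9 and H9 form a ring of four atoms at the transition state.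

Now the forecast. The forecaster reasoned that a hydrogen passing along the edge of so small a ring would pay for the tight angles, so the barrier should lie above that of ordinary hydrogen shifts. It thought that the hydroxyl and amino groups would feed density into the nitrogen chain, and that this would steady the emerging product. It reasoned that the amide-like character of the bond from the carbonyl carbon to nitrogen should resist cleavage, but that the neighbouring hydroxyl-bearing nitrogen would already have weakened it. To the forecaster these softening effects would offset a part of the cost of the ring. For the geometry, the forecaster pictured the hydrogen roughly midway between nitrogen and carbon. It expected the departure from nitrogen to be slightly further advanced than the arrival at carbon, because it thought the bond to nitrogen would be the weaker one. It guessed a transition state that would be central along the path.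

We turn to the optimised saddle point and take the geometry bond by bond. The new bond to carbon appears as C6-H9 measuring 1.34 Å at the transition state, and at the far end we find C6-H9 measuring 1.11 Å at the product end of the path. On this distance, the blind forecast of 1.45 Å for C6-H9 at the transition state came out 0.11 Å too long, which counts as a hit. For the bond that gives up the hydrogen, we begin with N9-H9 measuring 1.02 Å at the reactant end of the path, and the saddle point has N9-H9 measuring 1.41 Å at the transition state. The forecast of 1.30 Å for N9-H9 came out 0.11 Å too short, which counts as a hit. The third bond of the ring goes from N7-C6 measuring 1.39 Å at the reactant end of the path to N7-C6 measuring 1.58 Å at the transition state.

How does the motion at the saddle point look? The structure carries a single imaginary frequency of 1236i cm-1. Within that mode, N9-H9 makes up 63% of the stretching of the three forming and breaking bonds in the imaginary mode, and C6-H9 makes up 37% of the stretching of the three forming and breaking bonds in the imaginary mode. For the heavy-atom bond, N7-C6 makes up 1% of the stretching of the three forming and breaking bonds in the imaginary mode.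

How far have the bonds come? A word on definitions before we go on: the bond orders are of Wiberg's kind, in the IAO basis and the charges are IAO charges, at B3LYP-D3(BJ)/def2-SVP. For the hydrogen transfer, C6-H9 has covered 49% of the way to its product bond order at the transition state, and N9-H9 has covered 55% of the way to its product bond order. For the cleavage at the carbonyl carbon, N7-C6 has covered 31% of the way to its product bond order. Across the ring, the three forming and breaking bonds have made 45% of their change in bond order on average, and the calculation assigns a synchronicity of 0.84 at the transition state. As to where the saddle point lies, the blind forecast that the transition state would be central holds: the transition state is central.

That leaves the energy, and we fix the convention: barriers are counted from the minimum at the reactant end of the path; unless something else is named they are given in electronic energy, in the gas phase, at ωB97M-V/def2-TZVP//B3LYP-D3(BJ)/def2-SVP. Between the two ends we have a reaction energy in electronic energy between the minima at the two ends of the path at ωB97M-V/def2-TZVP//B3LYP-D3(BJ)/def2-SVP in the gas phase that comes to 2.3 kcal/mol. The climb to the four-membered ring comes out as a 74.2 kcal/mol barrier in electronic energy above the minimum at the reactant end of the path at ωB97M-V/def2-TZVP//B3LYP-D3(BJ)/def2-SVP in the gas phase. For this height, the blind forecast of 50.0 kcal/mol for the barrier in electronic energy above the minimum at the reactant end of the path at ωB97M-V/def2-TZVP//B3LYP-D3(BJ)/def2-SVP in the gas phase came out 24.2 kcal/mol too low.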